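The ketone `Cl[C:5]1=[C:7](c2ccccc2)[CH2:2][C:9](=[O:3])[CH2:1]1` has a five-membered ring. Its carbonyl carbon C9 bears O3 and stands between two methylene carbons, C1 and C2. C1 is bonded to C5, which carries the chlorine, and C2 to C7, which carries the phenyl group; C5 and C7 share the ring's double bond. As drawn, the step is `Cl[C:5]1=[C:7](c2ccccc2)[CH2:2][C:9](=[O:3])[CH2:1]1>>[O+:3]#[C-:9].Cl[C:5](=[CH2:1])[C:7](c1ccccc1)=[CH2:2]`. As drawn, from left to right, this step is a cheletropic loss of carbon monoxide from a cyclic ketone to a diene. C1-C9 and C2-C9 break, C1-C5 and C7-C2 each rise to a double bond, and C5-C7 drops to a single bond, while C9 and O3 leave as carbon monoxide.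

The forecaster reasoned that two carbon-carbon single bonds would have to stretch at once before the new bonds paid anything back. The forecaster expected the phenyl group on C7 to offer some stabilisation as C2-C9 lengthened, and that this would reduce the barrier relative to an unsubstituted ring. The forecaster reasoned that the triple bond of carbon monoxide and the conjugation of the new diene with the phenyl ring would repay the two lost single bonds only in part. It judged that the step would end uphill in electronic energy.

Barriers are counted from the reactant at its lowest located minimum; unless something else is named they are given in electronic energy, in the gas phase, at ωB97M-V/def2-TZVP//B3LYP-D3(BJ)/def2-SVP. For the saddle point of this step the calculation gives a 57.5 kcal/mol barrier in electronic energy above the reactant at its lowest located minimum at ωB97M-V/def2-TZVP//B3LYP-D3(BJ)/def2-SVP in the gas phase. On the height of that saddle point, the blind forecast of 47.0 kcal/mol for the barrier in electronic energy above the reactant at its lowest located minimum at ωB97M-V/def2-TZVP//B3LYP-D3(BJ)/def2-SVP in the gas phase was 10.5 kcal/mol too low.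

From a second starting point, the calculation arrives at a 57.5 kcal/mol barrier in electronic energy above the minimum at the reactant end of the path at ωB97M-V/def2-TZVP//B3LYP-D3(BJ)/def2-SVP in the gas phase.

The geometries can stay fixed while the level of theory changes. With the saddle point and the minima on both sides kept as optimised at B3LYP-D3(BJ)/def2-SVP, the barrier in electronic energy above the reactant at its lowest located minimum in the gas phase comes to 56.6 kcal/mol at B3LYP-D3(BJ)/def2-SVP, 57.2 kcal/mol at M06-2X/6-31G(d), 55.7 kcal/mol at M06-2X/def2-TZVP and 57.5 kcal/mol at ωB97M-V/def2-TZVP. Two of these values can be set against the value at the level of the geometries. Going from B3LYP-D3(BJ)/def2-SVP to M06-2X/6-31G(d)//B3LYP-D3(BJ)/def2-SVP, in electronic energy in the gas phase, moves the barrier, counted from the reactant at its lowest located minimum, by 0.6 kcal/mol, which counts as about the same. In the same way, going from B3LYP-D3(BJ)/def2-SVP to M06-2X/def2-TZVP//B3LYP-D3(BJ)/def2-SVP, in electronic energy in the gas phase, moves the barrier, counted from the reactant at its lowest located minimum, by 0.9 kcal/mol, which counts as about the same.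

The step ends in the diene `C=C(Cl)C(=C)c1ccccc1` and carbon monoxide `[C-]#[O+]`. The calculation closes the path with a 24.9 kcal/mol reaction energy in electronic energy between the minima at the two ends of the path at ωB97M-V/def2-TZVP//B3LYP-D3(BJ)/def2-SVP in the gas phase. Beside it stands a 30.6 kcal/mol reaction energy in electronic energy between the minima at the two ends of the path at B3LYP-D3(BJ)/def2-SVP in the gas phase. A further count of the step comes to a 25.8 kcal/mol reaction energy in electronic energy between the separate, relaxed molecules of the two sides at ωB97M-V/def2-TZVP//B3LYP-D3(BJ)/def2-SVP in the gas phase. The blind forecast of 6.0 kcal/mol for the reaction energy in electronic energy between the separate, relaxed molecules of the two sides at ωB97M-V/def2-TZVP//B3LYP-D3(BJ)/def2-SVP in the gas phase was 19.8 kcal/mol too low.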